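The bonds to make and to break can be read straight from the labelled drawing: `C1COC([C:3](COC/[CH:7]=[CH:2]/[CH:1]=[CH2:5])=[CH2:6])O1>>C1COC([C@@:3]23COC[C@@H:7]2[CH:2]=[CH:1][CH2:5][CH2:6]3)O1`. As drawn, from left to right, this step is an intramolecular Diels-Alder reaction.

Two bonds have to be made, C5-C6 and C7-C3, both between carbons. Nothing is cut outright; three double bonds of the reactant give way. C5-C1 drops to a single bond, C2-C7 drops to a single bond and C6-C3 drops to a single bond, while C1-C2 rises to a double bond.

The reactant `[CH2:5]=[CH:1]/[CH:2]=[CH:7]/COC[C:3](=[CH2:6])C1OCCO1` is one molecule, an ether with an unsaturated carbon chain on each arm. One arm holds the conjugated diene C7, C2, C1, C5, with the C7 double bond drawn trans and C5 as a bare methylene end. The other arm reaches C3, which carries the methylene C6 as its double-bonded end and also a dioxolane ring, attached through the ring carbon between the two oxygens. The ether link, methylene, oxygen, methylene, ties C3 to C7.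

The product `[CH:1]1=[CH:2][C@H:7]2COC[C@@:3]2(C2OCCO2)[CH2:6][CH2:5]1` is again one molecule, with a six-membered carbocycle and a five-membered ring containing the ether oxygen, the two sharing one bond. That shared bond is the new C7-C3. C3 is now a quaternary carbon bearing the dioxolane ring, C7 carries one hydrogen, and C5 and C6 are both methylene groups of the carbocycle.

Both reaction energies are differences between the reactant and the product, each at its lowest located minimum, product side less reactant side; geometries, harmonic frequencies and energies are all computed at B3LYP-D3(BJ)/def2-SVP in the gas phase; in this class one molecule becomes another; 298.15 K, every species an ideal gas at 1 atm. For this step the calculation gives a reaction energy of -38.1 kcal/mol in electronic energy and of -31.1 kcal/mol in free energy: its correction is +7.0 kcal/mol. This correction is made of +2.4 kcal/mol in zero-point energy and thermal enthalpy and +4.6 kcal/mol in the entropy term. Leaving the class aside and counting all 14,077 computed steps in which one molecule becomes another, none larger than 26 non-hydrogen atoms, the middle one of the corrections is 0.0 kcal/mol; four in five stay between -1.7 kcal/mol and +2.8 kcal/mol; where no class is known, nothing is added to the electronic reaction energy; keep a margin of 2.8 kcal/mol. In this one class 360 steps are counted: median correction +7.5 kcal/mol, four fifths of them between +6.3 kcal/mol and +9.1 kcal/mol; this step lies inside that range. Knowing the class sharpens the estimate: add 7.5 kcal/mol to the electronic reaction energy of a further step to reach the one in free energy, margin 1.6 kcal/mol, that range's farthest reach from its median; the margins told here describe the correction's spread, not the reaction energy's accuracy. Here the rule by the count of molecules leaves -38.1 kcal/mol as it stands, and the calculation gives -31.1 kcal/mol: a gap of 7.0 kcal/mol, outside that rule's margin of 2.8 kcal/mol. The class's rule on this step: -38.1 kcal/mol plus 7.5 kcal/mol gives -30.6 kcal/mol, 0.5 kcal/mol from the computed -31.1 kcal/mol, inside the class's margin of 1.6 kcal/mol; of the two the class's rule lands nearer.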